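`C=C[N:3]=[N+:6]=[N-:1].CCC(=O)[C:5](C)=[CH2:8]>>C=C[N:3]1[N:6]=[N:1][CH2:8][C@@:5]1(C)C(=O)CC`

`C=C[N:3]=[N+:6]=[N-:1].C[C:5](C(=O)C(F)(F)F)=[CH2:8]>>C=C[N:3]1[N:6]=[N:1][CH2:8][C@:5]1(C)C(=O)C(F)(F)F`

The pair shown is made of two reactions of a single class: each time, from left to right as drawn, a 1,3-dipolar cycloaddition of an azide to an alkene.

The propanoyl member and the trifluoroacetyl member share one azide, which has a vinyl group on N3 and the chain N3, N6, N1, with a formal positive charge on N6 and a formal negative charge on N1. On each left-hand side this azide stands beside an alkene whose double bond joins C5 to C8: C8 is a methylene end, and C5 bears a methyl group and an acyl group. Each right-hand side is a single neutral molecule with a five-membered ring made of N3, N6, N1, C8 and C5. The new bonds are N3-C5 and N1-C8, the same two in each member. C5-C8 drops to a single bond, and N3-N6 drops to a single bond; neither pair of atoms is parted, and the two formal charges are gone. The one group that is changed is the acyl group on C5: propanoyl in the propanoyl member, trifluoroacetyl in the trifluoroacetyl member. On the left-hand side it sits on C5, an atom of the double bond; on the right-hand side it sits on C5 as well, a ring atom that holds the new bond to N3. The ethyl group of the one and the trifluoromethyl group of the other stand on the carbonyl carbon, next to C5.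

Which member has the lower, that is the more negative, reaction energy is said only for differences above 1.0 kcal/mol; the four numbers rest on the structures optimised at B3LYP-D3(BJ)/def2-SVP; one definition serves both members: right-hand side less left-hand side, taken between the separate, relaxed molecules of the two sides; gas phase and electronic energy are common to the four reaction energies.

Taken at M06-2X/def2-TZVP, the reaction energy is -28.5 kcal/mol in the propanoyl member's case and -24.3 kcal/mol in the trifluoroacetyl member's: the propanoyl member is lower in reaction energy by 4.2 kcal/mol.

The reaction energies at ωB97M-V/def2-TZVP are -31.6 kcal/mol (the propanoyl member) and -27.7 kcal/mol (the trifluoroacetyl member), so that the propanoyl member lies 3.9 kcal/mol lower.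

The trifluoroacetyl member's reaction energy less the propanoyl member's equals the energy of an exchange on paper, in which the trifluoroacetyl member's reaction runs forwards and the propanoyl member's backwards.

On going from M06-2X/def2-TZVP to ωB97M-V/def2-TZVP the reaction energy of the propanoyl member shifts by -3.1 kcal/mol, the one of the trifluoroacetyl member by -3.4 kcal/mol; the difference between the two changes by 0.3 kcal/mol, from +4.2 kcal/mol to +3.9 kcal/mol.

For 837 counted pairs from 758 reactions of the class, a pair's difference changes by a median of 0.2 kcal/mol, against 3.3 kcal/mol for a reaction energy alone, both as sizes; in eight pairs out of ten the change is 0.4 kcal/mol or less; 538 pairs can be ranked at M06-2X/def2-TZVP, and at ωB97M-V/def2-TZVP the ranking is unchanged in 514, reversed in none and lost, as too close, in 24; the pairs counted for the class include this pair.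

In the case of one more pair from this class, take the difference as it stands at M06-2X/def2-TZVP and use that value at ωB97M-V/def2-TZVP: eight pairs out of ten stay within 0.4 kcal/mol; in 514 of the 538 ranked pairs the lower member stays the same; single reaction energies are shifted at least twice as much, 3.3 kcal/mol against 0.2 kcal/mol in the median; the accuracy of either level is not what these counts test.

This pair's own difference changes by 0.3 kcal/mol between the two settings, within the rule's 0.4 kcal/mol; the ranking is the same both times: the propanoyl member lies lower at M06-2X/def2-TZVP and at ωB97M-V/def2-TZVP.

How often such an estimate holds was counted on some computed cases of the class; for further cases it may hold less often.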